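`CO/[CH:7]=[CH:9]\[O:5][CH2:3][CH:8]=[CH2:2]`

Six atoms carry every change in this step: C7, C9, O5, C3, C8 and C2. In the reactant `CO/[CH:7]=[CH:9]\[O:5][CH2:3][CH:8]=[CH2:2]` they stand in a chain, with C7 at one end and C2 at the other. At the saddle point the reacting atoms form a ring of six atoms, in the chair shape.

What happens inside that ring can be read from the drawn structures. C7-C2 forms and O5-C3 breaks. C9-O5 rises to a double bond, and so does C3-C8. C7-C9 drops to a single bond, and C8-C2 drops to a single bond too. The product is the aldehyde `CO[C@@H:7]([CH2:2][CH:8]=[CH2:3])[CH:9]=[O:5]`, in which C7 still bears the methoxy group and now holds the allyl chain through C2.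

How high is the saddle point above the reactant, and how does that number depend on the level at which the energy is taken? The saddle point and the minima on both sides were optimised at one level; each of the other levels is a single point on those structures. For what comes next, the level is B3LYP-D3(BJ)/def2-SVP in the gas phase and the energies are given in electronic energy, unless something else is named; a barrier is counted from the reactant at its lowest located minimum.

What does leaving out the dispersion term do, with everything else kept? Here, in electronic energy in the gas phase, the change from B3LYP-D3(BJ)/def2-SVP to B3LYP/def2-SVP//B3LYP-D3(BJ)/def2-SVP raises the barrier, counted from the reactant at its lowest located minimum, by 4.2 kcal/mol.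

What does the level with the Minnesota name do? According to the calculation, in electronic energy in the gas phase, the change from B3LYP-D3(BJ)/def2-SVP to M06-2X/6-311+G(d,p)//B3LYP-D3(BJ)/def2-SVP raises the barrier, counted from the reactant at its lowest located minimum, by 6.1 kcal/mol.

Three levels remain that share one functional name and differ in the basis set. With the Pople-type set, in electronic energy in the gas phase, the change from B3LYP-D3(BJ)/def2-SVP to ωB97X-D/6-311+G(d,p)//B3LYP-D3(BJ)/def2-SVP raises the barrier, counted from the reactant at its lowest located minimum, by 5.4 kcal/mol.

With the basis set of the geometry's own level, in electronic energy in the gas phase, the change from B3LYP-D3(BJ)/def2-SVP to ωB97X-D/def2-SVP//B3LYP-D3(BJ)/def2-SVP raises the barrier, counted from the reactant at its lowest located minimum, by 7.4 kcal/mol.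

With the triple-zeta set, in electronic energy in the gas phase, the change from B3LYP-D3(BJ)/def2-SVP to ωB97X-D/def2-TZVP//B3LYP-D3(BJ)/def2-SVP raises the barrier, counted from the reactant at its lowest located minimum, by 6.3 kcal/mol.

Which barriers stand behind these shifts? The geometry's own level yields a 23.4 kcal/mol barrier in electronic energy above the reactant at its lowest located minimum at B3LYP-D3(BJ)/def2-SVP in the gas phase. The single point lacking the dispersion term has a 27.5 kcal/mol barrier in electronic energy above the reactant at its lowest located minimum at B3LYP/def2-SVP//B3LYP-D3(BJ)/def2-SVP in the gas phase. Next in the order of names comes a 29.5 kcal/mol barrier in electronic energy above the reactant at its lowest located minimum at M06-2X/6-311+G(d,p)//B3LYP-D3(BJ)/def2-SVP in the gas phase. The remaining three begin with a 28.8 kcal/mol barrier in electronic energy above the reactant at its lowest located minimum at ωB97X-D/6-311+G(d,p)//B3LYP-D3(BJ)/def2-SVP in the gas phase. Then there is a 30.8 kcal/mol barrier in electronic energy above the reactant at its lowest located minimum at ωB97X-D/def2-SVP//B3LYP-D3(BJ)/def2-SVP in the gas phase. The sixth value is a 29.6 kcal/mol barrier in electronic energy above the reactant at its lowest located minimum at ωB97X-D/def2-TZVP//B3LYP-D3(BJ)/def2-SVP in the gas phase.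

Where does the product lie relative to the reactant? The geometry's own level finds a reaction energy of -17.7 kcal/mol in electronic energy between the separate, relaxed molecules of the two sides at B3LYP-D3(BJ)/def2-SVP in the gas phase. The other levels, in the same order, start with a reaction energy of -16.7 kcal/mol in electronic energy between the separate, relaxed molecules of the two sides at B3LYP/def2-SVP//B3LYP-D3(BJ)/def2-SVP in the gas phase. The next single point has a reaction energy of -19.0 kcal/mol in electronic energy between the separate, relaxed molecules of the two sides at M06-2X/6-311+G(d,p)//B3LYP-D3(BJ)/def2-SVP in the gas phase. It is succeeded by a reaction energy of -21.6 kcal/mol in electronic energy between the separate, relaxed molecules of the two sides at ωB97X-D/6-311+G(d,p)//B3LYP-D3(BJ)/def2-SVP in the gas phase. The fifth entry is a reaction energy of -19.7 kcal/mol in electronic energy between the separate, relaxed molecules of the two sides at ωB97X-D/def2-SVP//B3LYP-D3(BJ)/def2-SVP in the gas phase. The series closes with a reaction energy of -20.4 kcal/mol in electronic energy between the separate, relaxed molecules of the two sides at ωB97X-D/def2-TZVP//B3LYP-D3(BJ)/def2-SVP in the gas phase.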